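`COC[C:7]1([Se@@:4](C)=[O:8])CCC[CH2:2]1`

Two groups share the ring carbon C7 of the reactant `COC[C:7]1([Se@@:4](C)=[O:8])CCC[CH2:2]1`: a methoxymethyl group and a selenium atom, Se4, which in turn bears a methyl group and the oxygen O8. The ring has five carbons, and the neighbouring ring carbon C2 is a methylene carbon, one of whose two hydrogens is named H2. The reaction as drawn is `COC[C:7]1([Se@@:4](C)=[O:8])CCC[CH2:2]1>>COC[C:7]1=[CH:2]CCC1.C[Se:4][OH:8]`. The step drawn here, read from left to right, is a selenoxide syn elimination. The H2-C2 bond breaks and the H2-O8 bond forms, which puts H2 on the oxygen attached to selenium. The C7-Se4 bond also breaks, and this detaches the selenium from the ring. C2-C7 rises to a double bond, and Se4-O8 drops to a single bond. The products are the cyclopentene `COC[C:7]1=[CH:2]CCC1`, in which C7 bears the methoxymethyl group and C2 a single hydrogen, and `C[Se:4][OH:8]`, in which Se4 bears the methyl group and O8, now a hydroxyl oxygen carrying the former H2. Geometries from B3LYP-D3(BJ)/def2-SVP; on them electronic energies in the gas phase, barriers from the reactant at its lowest located minimum. This step's barrier reads 26.0 kcal/mol at M06-2X/def2-TZVP and 26.6 kcal/mol at ωB97M-V/def2-TZVP, a move by +0.6 kcal/mol. The moves of 151 steps computed alike in its class have the median +0.7 kcal/mol; between +0.4 kcal/mol and +1.1 kcal/mol fall eight of ten moves: this step lies inside that span. To estimate the barrier at ωB97M-V/def2-TZVP of a next step computed alike, take its barrier at M06-2X/def2-TZVP, add the median of the class and keep 0.4 kcal/mol as allowance; eight of ten or more of the counted steps lay inside. Taken as it is, this step's barrier at M06-2X/def2-TZVP misses the one at ωB97M-V/def2-TZVP by 0.6 kcal/mol; adding the median gives 26.7 kcal/mol and leaves 0.1 kcal/mol: within the allowance. This step does not belong to the 151 steps counted.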